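Groups at the reacting atoms, read off `C[C@H:1](F)[CH2:8][O:3][CH:7]=[O:4]>>C[C:1](F)=[CH2:8].[O:3]=[CH:7][OH:4]`: C1 carries a fluorine, a methyl group and H1, and C8, the methylene next to it, carries O3, the ester oxygen of a formate group. The step drawn here, read from left to right, is an ester pyrolysis (syn elimination of an acid from a carboxylic or carbonic ester). The reactant `C[C@H:1](F)[CH2:8][O:3][CH:7]=[O:4]` is a formate ester, with C1 drawn as a stereocentre. The product side holds the alkene `[CH2:8]=[C:1](C)F`, with the fluorine and the methyl group on C1, and formic acid `[O:3]=[CH:7][OH:4]`. The new bond is H1-O4, and O4 is the carbonyl oxygen of the formate group in the reactant. H1 passes to O4 from C1, and H1-C1 is lost. C8-O3 breaks, which parts the alkene from the acid. C1-C8 rises to a double bond, and C1 is no stereocentre in the alkene. O3-C7 rises to a double bond and C7-O4 drops to a single bond: O3 is the carbonyl oxygen of the acid, and O4 is its hydroxyl oxygen. All energies are electronic energies in the gas phase; each reaction energy is taken between the separate, relaxed molecules of the two sides; the geometries come from B3LYP-D3(BJ)/def2-SVP and stay the same at both levels. The reaction energy of this step is 16.0 kcal/mol at B3LYP-D3(BJ)/def2-SVP, 14.3 kcal/mol at ωB97M-V/def2-TZVP: a shift of -1.7 kcal/mol. Among the 220 steps counted for this class, the shift has a median of -2.0 kcal/mol, eight of ten from -3.3 kcal/mol to -0.9 kcal/mol; this step is among those counted and lies inside that span. For a further step in this class, its reaction energy at B3LYP-D3(BJ)/def2-SVP less 2.0 kcal/mol stands for the one at ωB97M-V/def2-TZVP, allowing 1.3 kcal/mol, as far as that span reaches from the median; the margin tells how well the one level can stand in for the other in this class, not how accurate either is. On this step: 16.0 kcal/mol less 2.0 kcal/mol gives 14.0 kcal/mol; the value computed at ωB97M-V/def2-TZVP is 14.3 kcal/mol; the difference, 0.3 kcal/mol, is inside the margin.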